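Look at the groups on the reacting atoms in `COc1ccccc1[C:4]#[C:9][CH2:6][O:3][S@:7](C)=O>>COc1ccccc1[C:4](=[C:9]=[CH2:6])[S:7](C)(=O)=[O:3]`: C4 bears an aryl ring, with a methoxy group on the ring carbon next to the one bound to C4, and S7 bears a methyl group and a doubly bound oxygen, with its configuration drawn. As drawn, from left to right, this step is a [2,3] rearrangement of a propargyl sulfinate to an allenyl sulfone. What links these two atoms on the left? C4 is one end of a carbon-carbon triple bond, and C9 is the other. C9 is joined to the methylene carbon C6, C6 to O3, and O3 to S7. Which bonds must form and break? The new bond C4-S7 forms, and C6-O3 breaks. What happens to the bonds in between? C9-C6 rises to a double bond, O3-S7 rises to a double bond, and C4-C9 goes from a triple to a double bond. Where do the reacting atoms stand at the saddle point? There C4, C9, C6, O3 and S7 form a ring of five atoms. And what is new in the product? You now have an allene, with C6 as its methylene end; C4 bears both the aryl ring and S7, and S7 holds two doubly bound oxygens. The geometries come from B3LYP-D3(BJ)/def2-SVP; the barriers, electronic energies in the gas phase, count from the reactant at its lowest located minimum. This step's barrier reads 34.5 kcal/mol at B3LYP-D3(BJ)/def2-SVP and 33.6 kcal/mol at ωB97M-V/def2-TZVP, a move by -0.9 kcal/mol. Computed alike, 85 steps of its class show a median move of -4.6 kcal/mol; eight of ten moves range from -6.4 kcal/mol to +0.5 kcal/mol: this step lies inside that span. The class's median move, -4.6 kcal/mol, is smaller than the allowance, so it is the allowance that counts; on a next step computed alike the B3LYP-D3(BJ)/def2-SVP barrier and the class's median together estimate the barrier that ωB97M-V/def2-TZVP would give, allowance 5.1 kcal/mol: eight of ten or more of the counted steps lay inside. Left as they are, this step's two barriers are 0.9 kcal/mol apart; the sum with the median, 29.9 kcal/mol, is 3.7 kcal/mol off, within the allowance; on this step the median added makes the miss larger, not smaller. The 85 steps counted include this step.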